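`CC(=O)[C:1]#[N+:3][O-:2].C/[CH:5]=[N:4]/C`

An acetyl group sits on C1 of the nitrile oxide `CC(=O)C#[N+][O-]`, and a methyl group sits on each end of the carbon-nitrogen double bond of the imine `C/[CH:5]=[N:4]/C`, on C5 and on N4; the reaction as drawn is `CC(=O)[C:1]#[N+:3][O-:2].C/[CH:5]=[N:4]/C>>CC(=O)[C:1]1=[N:3][O:2][C@H:5](C)[N:4]1C`. The step drawn here, read from left to right, is a 1,3-dipolar cycloaddition of a nitrile oxide to an imine. In the nitrile oxide, C1 is triple-bonded to N3, N3 bears a formal positive charge, and O2, bonded to N3, bears a formal negative charge. Two bonds form: C1-N4 joins the carbon end of the nitrile oxide to the imine nitrogen, and O2-C5 joins the oxygen end to the imine carbon. N4-C5 drops to a single bond, and C1-N3 is drawn as a double bond in the product `CC(=O)[C:1]1=[N:3][O:2][C@H:5](C)[N:4]1C`. The product carries no formal charge, and its five-membered ring consists of C1, N3, O2, C5 and N4. In that ring, C5 is a stereocentre bearing one hydrogen. The barriers told here are electronic energies, all at B3LYP-D3(BJ)/def2-SVP; a barrier is counted from the separated molecules; no structure was relaxed in a solvent model: each such model acts on the gas-phase geometries as they are. This step has a barrier of 4.3 kcal/mol in the gas phase and one of 4.4 kcal/mol in a conductor-like polarizable continuum model of acetonitrile, a shift of +0.1 kcal/mol with the change of medium. Looking at all 73 counted steps of this class, eight of ten shifts lie from +0.6 kcal/mol to +3.2 kcal/mol, around a median of +2.2 kcal/mol; this step is one of the counted; it lies below that span. As for a further step of this class, the estimate of the barrier in the conductor-like model of acetonitrile is the value in the gas phase plus 2.2 kcal/mol; that estimate has a margin of 1.6 kcal/mol, the farthest that the span runs from its median; the margin is on the shift alone, not on how true the continuum model is; at 1.6 kcal/mol the margin is over half of the median's 2.2 kcal/mol: the rule says which way the barrier shifts rather than how far. This step's barrier by the rule is 4.3 kcal/mol plus 2.2 kcal/mol, which is 6.5 kcal/mol; in the conductor-like model of acetonitrile the calculation finds 4.4 kcal/mol; the two lie 2.1 kcal/mol apart, outside the margin; with nothing added the gap would be 0.1 kcal/mol: on this step the rule does worse than leaving the barrier as it is.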